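`CC/[CH:1]=[N+:4](/C)[CH2-:9].CCO[C:6]#[CH:5]`

Student: How high is the barrier when this ylide meets the alkyne, and where on the path does the transition state lie?

Tutor: Good question, and we will take it one molecule at a time. Let us begin with the ring of atoms in which the bonds change. It has five members: C1, N4 and C9 come from the ylide, C6 and C5 from the alkyne. Here is the reaction as drawn: `CC/[CH:1]=[N+:4](/C)[CH2-:9].CCO[C:6]#[CH:5]>>CCO[C:6]1=[CH:5][C@H:1](CC)[N:4](C)[CH2:9]1`. As drawn, from left to right, this step is a 1,3-dipolar cycloaddition of an azomethine ylide to an alkyne.

Take the ylide. C1 carries an ethyl group and one hydrogen, and a double bond joins it to N4. N4 carries a methyl group and a positive formal charge. C9 is a methylene end, bonded to N4, with a negative formal charge. Now the alkyne. C6 carries the ethoxy group through its oxygen, C5 carries a hydrogen, and a triple bond joins the two.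

Now compare the product, a ring of five atoms with one double bond. Two bonds form, C1-C5 and C9-C6, and they close the ring. C1-N4 drops to a single bond. C5-C6 is a double bond in the product. N4 and C9 carry no formal charge there. The ethyl group stays on C1, which is now a stereocentre, and the ethoxy group stays on C6.

Two things are open, then: where the transition state lies and how high it stands. Before any number, one convention: the setting, unless another is named: electronic energy, B3LYP-D3(BJ)/def2-SVP, the gas phase, with a barrier measured from the complex of the two partners. Also, by bond order is meant the Wiberg bond order in the IAO basis.

Where does the transition state lie? The transition state comes at 20% of the stretch of the path in which the bonds change. How high does it stand? The climb comes out as a 2.5 kcal/mol barrier at B3LYP-D3(BJ)/def2-SVP in the gas phase, in electronic energy, above the complex of the two partners. Beside it stands a 3.6 kcal/mol barrier at ωB97M-V/def2-TZVP//B3LYP-D3(BJ)/def2-SVP in the gas phase, in electronic energy, above the complex of the two partners. How far have the forming bonds come at the transition state? At the transition state the two forming bonds stand, on average, at 15% of their change in bond order; under 40% counts as early and over 60% as late, so it is early; the per cent of the stretch measures something else, the place on the way. Along the path the bonds change in one stage.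

How far apart do C1 and C5, and C9 and C6, stand further along the path? The point at 50% of the stretch of the path in which the bonds change has an electronic energy at B3LYP-D3(BJ)/def2-SVP in the gas phase of 11.0 kcal/mol below the complex of the two partners, with 2.42 Å for C1-C5 (bond order 0.50), 1.95 Å for C9-C6 (0.66). Keep your eye on the same two pairs of atoms, C1 with C5 and C9 with C6. The point at 99% of that stretch has an energy of -69.6 kcal/mol, with 1.67 Å for C1-C5 (bond order 0.94), 1.53 Å for C9-C6 (0.97). From the point at 99% of that stretch the energy has 19.4 kcal/mol yet to fall to the minimum at the product end of the path. The calculation gives a reaction energy of -89.0 kcal/mol at B3LYP-D3(BJ)/def2-SVP in the gas phase, in electronic energy, between the minima at the two ends of the path.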